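The question is how high the barrier of the step `[CH2:9]=[N+:8]=[N-:4].CC(C)O[C:3]1=[CH:7]CCC1>>CC(C)O[C@:3]12CCC[C@H:7]1[CH2:9][N:8]=[N:4]2` stands, how long the two forming bonds are at the transition state, and what that transition state looks like.

Seeing the two structures, the forecaster reasoned that the diazo compound should act as a nucleophilic dipole through its carbon end, C9. As drawn, from left to right, this step is a 1,3-dipolar cycloaddition of a diazo compound to an alkene. Partner A is `[CH2:9]=[N+:8]=[N-:4]`, which bears N4, N8 and C9, and partner B is `CC(C)O[C:3]1=[CH:7]CCC1`, which bears C3 and C7. In partner B the isopropoxy group stands on C3, and C3 is double-bonded to C7 within a five-membered carbocycle. C7 bears one hydrogen and C3 bears none. Two bonds form, C9-C7 and N4-C3, and the drawn product carries a new five-membered ring of C3, C7, C9, N8 and N4, fused to the carbocycle. C7-C3 drops to a single bond, and so does C9-N8.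

The forecaster reasoned that the alkoxy group on C3 should donate electron density into the alkene and leave C7 the electron-rich terminus, with partial positive character on C3. It judged both partners electron-rich and thought the orbital interaction somewhat mismatched; it reasoned that this should put the barrier above that of a plain alkene. The forecaster argued that N4 must approach C3 past the ring methylene and the isopropoxy group, which should raise the barrier further.

The forecaster reasoned that C9-C7 should be the shorter forming bond because it would pair the nucleophilic carbon of the dipole with the alkene carbon that is easier to reach. The forecaster expected N4-C3 to be the longer one, with the electronic mismatch at the alkoxy-bearing carbon and the approach past its neighbours both stretching that distance. The forecaster reasoned that forming two sigma bonds at the expense of two pi bonds should release considerable energy. It concluded that the transition state should come early, with the partners still fairly separated.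

Now the calculation, starting with the height of the climb. Unless the sentence names something else, read every energy as electronic energy at M06-2X/def2-TZVP on geometries from B3LYP-D3(BJ)/def2-SVP in the gas phase and every barrier as measured from the separated molecules. A first estimate is a barrier of 16.4 kcal/mol at B3LYP-D3(BJ)/def2-SVP in the gas phase, in electronic energy, above the separated molecules. The answer to the question of height is a barrier of 23.0 kcal/mol at M06-2X/def2-TZVP//B3LYP-D3(BJ)/def2-SVP in the gas phase, in electronic energy, above the separated molecules. The blind forecast of 17.0 kcal/mol for the barrier in electronic energy above the separated molecules at M06-2X/def2-TZVP//B3LYP-D3(BJ)/def2-SVP in the gas phase came out 6.0 kcal/mol too low.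

What does the climb consist of? On the cost of deformation, the electronic distortion energy of partner B at B3LYP-D3(BJ)/def2-SVP in the gas phase, 10.6 kcal/mol, is smaller than that of partner A, 19.9 kcal/mol. Against this stands an electronic interaction energy of -14.0 kcal/mol between the two distorted partners at the transition state at B3LYP-D3(BJ)/def2-SVP in the gas phase. The frontier orbitals come next. Partner A has the HOMO of partner A at -6.1 eV at B3LYP-D3(BJ)/def2-SVP and the LUMO of partner A at -1.4 eV at B3LYP-D3(BJ)/def2-SVP. Partner B has the HOMO of partner B at -5.7 eV at B3LYP-D3(BJ)/def2-SVP and the LUMO of partner B at 1.0 eV at B3LYP-D3(BJ)/def2-SVP. Between the two molecules, the gap from the HOMO of partner A to the LUMO of partner B at B3LYP-D3(BJ)/def2-SVP, 7.1 eV, is larger than the gap from the HOMO of partner B to the LUMO of partner A at B3LYP-D3(BJ)/def2-SVP, 4.3 eV. Beyond the saddle point, the full step carries a reaction energy of -34.7 kcal/mol at M06-2X/def2-TZVP//B3LYP-D3(BJ)/def2-SVP in the gas phase, in electronic energy, between the separate, relaxed molecules of the two sides.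

The geometry of the saddle point answers the second part of the question. The optimised structure has C9-C7 at 2.23 Å at the transition state. The forecast of 2.20 Å for C9-C7 came out 0.03 Å too short, which counts as a hit. For the other new bond, the same structure shows N4-C3 at 2.40 Å. The forecast of 2.55 Å for N4-C3 came out 0.15 Å too long, which counts as a hit. The path finishes with C9-C7 at 1.53 Å at the product end of the path and N4-C3 at 1.50 Å.

That leaves the look of the transition state. Along the path the bonds change in one stage. For the bonds themselves, the charges are IAO charges and the bond orders are of Wiberg's kind, in the IAO basis, at B3LYP-D3(BJ)/def2-SVP. The forming bonds stand at a bond order of 0.35 for C9-C7 at the transition state and a bond order of 0.24 for N4-C3. Within the old frameworks the calculation has a bond order of 1.31 for C9-N8, a bond order of 1.48 for C7-C3 and a bond order of 2.24 for N8-N4. C9-C7 stands at 35% of its change in bond order, and N4-C3 stands at 26% of its change in bond order. The two forming bonds have made 30% of their change in bond order on average, with a synchronicity of 0.85 at the transition state. The blind forecast that the transition state would be early holds: the saddle point is early.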